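Look at what sits on the reacting atoms as the reaction is drawn: `COC(=O)[N-:5][N+:9](C)=[CH2:2].O=C[CH:7]=[CH2:8]>>COC(=O)[N:5]1[N:9](C)[CH2:2][C@@H:7](C=O)[CH2:8]1`. As drawn, from left to right, this step is a 1,3-dipolar cycloaddition of an azomethine imine to an alkene. What does the left side hold? The molecule `[CH2:2]=[N+:9](C)[N-:5]C(=O)OC` has a formal negative charge on N5, and N5 bears a methyl ester group through its carbonyl carbon. Its neighbour N9 has a formal positive charge and a methyl group, and N9 is double-bonded to C2, a methylene end. The partner `[CH2:8]=[CH:7]C=O` is an alkene with two different ends: C7 bears a formyl group and one hydrogen, and C8 is a methylene end. And the right side? You have one molecule, `COC(=O)[N:5]1[CH2:8][C@H:7](C=O)[CH2:2][N:9]1C`, a saturated five-membered ring of N5, N9, C2, C7 and C8. Which bonds are new? Two bonds form: C2-C7 ties C2 to the carbon with the formyl group, and N5-C8 ties the nitrogen with the ester group to the methylene end of the alkene. What is gone? C2-N9 drops to a single bond, C7-C8 drops to a single bond, and no atom leaves its partner. Both nitrogens are neutral in the product, and C7 is a stereocentre. By reaction energy is meant the difference between the separate, relaxed molecules of the two sides; all energies are electronic energies in the gas phase; the geometries come from B3LYP-D3(BJ)/def2-SVP and stay the same at both levels. The reaction energy of this step is -47.2 kcal/mol at B3LYP-D3(BJ)/def2-SVP, -49.5 kcal/mol at ωB97M-V/def2-TZVP; that is a shift of -2.3 kcal/mol. Within the class, over 238 counted steps, the median shift is -1.9 kcal/mol, with eight of ten between -2.9 kcal/mol and -0.7 kcal/mol; this step is among those counted and lies inside that span. For a further step in this class, its reaction energy at B3LYP-D3(BJ)/def2-SVP less 1.9 kcal/mol stands for the one at ωB97M-V/def2-TZVP, give or take 1.2 kcal/mol, as far as that span reaches from the median; the margin tells how well the one level can stand in for the other in this class, not how accurate either is. Worked on this step, -47.2 kcal/mol less 1.9 kcal/mol makes -49.1 kcal/mol; the value computed at ωB97M-V/def2-TZVP is -49.5 kcal/mol, a gap of 0.4 kcal/mol, inside the margin.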